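`O=[C:7]1[CH2:2][CH:5]=[CH:3][C@H:9](C2CCCC2)[O:4]1`

What happens to the loss of carbon dioxide from this ring when the cyclopentyl group on C9 is replaced by a 4-fluorophenyl group?

Start with that one change: `O=[C:7]1[CH2:2][CH:5]=[CH:3][C@H:9](C2CCCC2)[O:4]1` carries a cyclopentyl group on C9, and `O=[C:7]1[CH2:2][CH:5]=[CH:3][C@@H:9](c2ccc(F)cc2)[O:4]1` carries a 4-fluorophenyl group there. The ring itself is common to both. Walk round it and you pass C7, the carbonyl carbon, then C2, C5, C3, C9, O4 and back to C7, with the double bond between C5 and C3. Two bonds break in this step, C2-C7 and C9-O4. C7 leaves with O4 as carbon dioxide, and O4-C7 rises to a double bond. The four carbons left behind become a diene: C2-C5 and C3-C9 rise to double bonds, and C5-C3 drops to a single bond. The varied group stands directly on C9, an atom that loses its bond to O4 in this step.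

Some questions are open. Does the barrier change with the group? Does the transition state look different at C9-O4, the bond at the group's own carbon? And where does the step end?

Take the barrier to begin with. To put energies on it, the level is ωB97M-V/def2-TZVP//B3LYP-D3(BJ)/def2-SVP in the gas phase and the energies are given in electronic energy, unless something else is named; a barrier is counted from the reactant at its lowest located minimum. Compared directly, from the cyclopentyl member to the 4-fluorophenyl member the barrier in electronic energy above the reactant at its lowest located minimum at ωB97M-V/def2-TZVP//B3LYP-D3(BJ)/def2-SVP in the gas phase goes down by 4.9 kcal/mol, from 49.7 kcal/mol to 44.8 kcal/mol.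

Now look at each transition state. By bond order is meant the Wiberg bond order in the IAO basis, at B3LYP-D3(BJ)/def2-SVP. The bond to ask about is C9-O4, at the carbon that bears the group, and then C2-C7. How long is each one, how much of its change in bond order has been made, and how evenly do the two bonds go? The two members are about the same in the C2-C7 distance, the C9-O4 distance, the mean share of their change in bond order that the two breaking bonds have made and the synchronicity, all at the transition state.

Within each member, which of the two breaking bonds has come further? At the transition state of the cyclopentyl member, C2-C7 is less advanced than C9-O4, and at the transition state of the 4-fluorophenyl member, C9-O4 is further along than C2-C7. Where on the path does the transition state sit? The transition state is central in both members.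

And where does the step end, once carbon dioxide has left the diene? The reaction energy in electronic energy between the separate, relaxed molecules of the two sides at ωB97M-V/def2-TZVP//B3LYP-D3(BJ)/def2-SVP in the gas phase for the 4-fluorophenyl member, 0.8 kcal/mol, is lower than that for the cyclopentyl member, 4.9 kcal/mol.

Finally, for the same pair, the barrier in electronic energy above the reactant at its lowest located minimum at B3LYP-D3(BJ)/def2-SVP in the gas phase for the 4-fluorophenyl member, 36.8 kcal/mol, is lower than that for the cyclopentyl member, 43.4 kcal/mol.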